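The bonds that have to be broken in `O=[S@:8]1[CH2:9][C:7](c2ccoc2)=[CH:6][CH2:3][O:1]1>>O=[S:8]=[O:1].c1cc([C:7](=[CH2:9])[CH:6]=[CH2:3])co1` are C9-S8 and C3-O1, those that have to gain a double bond are C9-C7, C6-C3 and O1-S8, and C7-C6 drops to a single bond. The step drawn here, read from left to right, is a retro-hetero-Diels-Alder loss of sulfur dioxide from a sultine to a diene.

The sultine `O=[S@:8]1[CH2:9][C:7](c2ccoc2)=[CH:6][CH2:3][O:1]1` is a six-membered ring made up of S8, C9, C7, C6, C3 and O1. S8 is a stereocentre, drawn with one defined configuration: it holds the ring atoms C9 and O1 and an oxo oxygen outside the ring. C9 is a methylene group between S8 and C7. C7 carries the furan ring, bound through a carbon next but one to the furan oxygen, and it is joined by the ring double bond to C6, which bears one hydrogen. C3 is a second methylene group, linking C6 to O1. Every bond of the furan ring stays as drawn, and no bond forms between atoms that start apart.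

Loss of C9-S8 and C3-O1 opens the ring at two places and gives two molecules. In sulfur dioxide, `O=[S:8]=[O:1]`, S8 keeps O1 and the oxo oxygen and bears no carbon, with O1-S8 now a double bond. The diene `[CH2:3]=[CH:6][C:7](=[CH2:9])c1ccoc1` has new double bonds at C9-C7 and C6-C3, which leaves C9 and C3 as methylene ends, while C7 keeps the furan ring. At the saddle point, the reacting atoms form a ring of six atoms, and the shape of the transition state is endo.

On geometries from B3LYP-D3(BJ)/def2-SVP throughout: electronic energies in the gas phase, with barriers from the reactant at its lowest located minimum. From M06-2X/def2-TZVP to ωB97M-V/def2-TZVP this step's barrier goes from 24.9 kcal/mol to 23.8 kcal/mol: by -1.1 kcal/mol. For that change the class's median is -0.4 kcal/mol over 96 steps computed alike; eight of ten lie between -0.9 kcal/mol and +0.4 kcal/mol; this step lies under the lower end of that span. Between M06-2X/def2-TZVP and ωB97M-V/def2-TZVP the class's median move is small, -0.4 kcal/mol: on a next step of this class computed alike it is the allowance that counts: 0.8 kcal/mol around the barrier at M06-2X/def2-TZVP with the median added, as in eight of ten or more of these steps. For this step too the sum came within the allowance: 24.5 kcal/mol, 0.7 kcal/mol from its barrier at ωB97M-V/def2-TZVP; the allowance is the longer of the span's two sides, so a step beyond the span's nearer end can still lie within the allowance; with nothing added the two barriers lie 1.1 kcal/mol apart; this step is one of the 96 steps counted.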